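`CC(C)[N+:2](=[CH2:10])[CH-:8][C:4](C)=[C:6](C)[CH3:3]>>CC(C)[N:2]([CH3:10])/[CH:8]=[C:4](/C)[C:6](C)=[CH2:3]`

`COC(=O)C[N+:2](=[CH2:10])[CH-:8][C:4](C)=[C:6](C)[CH3:3]>>COC(=O)C[N:2]([CH3:10])/[CH:8]=[C:4](/C)[C:6](C)=[CH2:3]`

One class holds both reactions shown: taken from left to right as drawn, either one is a [1,6] shift of hydrogen from a methyl group, cis to the dipole on the far carbon of the vinyl group, to the methylene end of a vinyl azomethine ylide, giving an N-methyl-1-aminodiene.

One change separates the two structures: the group on N2 is isopropyl in the isopropyl member and (methoxycarbonyl)methyl in the (methoxycarbonyl)methyl member. On the left-hand side of each reaction stands the vinyl azomethine ylide. As drawn, N2 carries the positive charge and a double bond to the methylene carbon C10. C8, also bonded to N2, carries the negative charge and a single bond to C4. C4 is double-bonded to C6, and C6 bears the methyl carbon C3, which holds H3. On the right-hand side of each reaction stands the aminodiene, with no formal charges. In both members, H3-C10 forms, which makes C10 a methyl group on N2, and H3-C3 breaks. C3-C6 rises to a double bond, and C4-C8 rises to a double bond. C6-C4 drops to a single bond, and N2-C10 drops to a single bond. On both sides the varied group is bonded to N2, an atom whose bonds change, with its attached carbon two bonds from C10 and five bonds from C3. In the (methoxycarbonyl)methyl member, that attached carbon is a methylene carbon linking N2 to the ester group.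

The four reaction energies are electronic energies, computed at B3LYP-D3(BJ)/def2-SVP; the structures of reactants and products were optimised once, in the gas phase, and both media use them; for both members the reaction energy is taken between the reactant and the product, each at its lowest located minimum, right-hand side less left-hand side; lower means more negative or less positive, and a lower member is named only where the two differ by more than 1.0 kcal/mol. Taken in the gas phase, the reaction energy is -21.6 kcal/mol in the isopropyl member's case and -25.2 kcal/mol in the (methoxycarbonyl)methyl member's; the (methoxycarbonyl)methyl member's reaction energy is the lower of the two, by 3.6 kcal/mol. The reaction energies in a conductor-like polarizable continuum model of acetonitrile are -20.9 kcal/mol (the isopropyl member) and -23.7 kcal/mol (the (methoxycarbonyl)methyl member); the difference comes to 2.8 kcal/mol, and the lower value belongs to the (methoxycarbonyl)methyl member. Run the (methoxycarbonyl)methyl member's reaction forwards and the isopropyl member's backwards, on paper: the energy of that exchange is the (methoxycarbonyl)methyl member's reaction energy less the isopropyl member's. The isopropyl member's reaction energy shifts by +0.7 kcal/mol between the gas phase and the conductor-like model of acetonitrile; the (methoxycarbonyl)methyl member's shifts by +1.5 kcal/mol: the difference goes from -3.6 kcal/mol to -2.8 kcal/mol, a change of 0.8 kcal/mol. Within the class (58 counted pairs from 63 reactions), the median shift of a reaction energy is 0.8 kcal/mol in size, the median change of a difference 1.3 kcal/mol; eight in ten differences change by 2.0 kcal/mol or less; a lower member can be named in the gas phase in 51 pairs: in the conductor-like model of acetonitrile the same member is lower in 51, the other in none, and the call is too close in none; the pairs counted for the class include this pair. On a further pair from this class, the difference in the gas phase is kept as the estimate in the conductor-like model of acetonitrile, with 2.0 kcal/mol either way covering eight cases out of ten; of the 51 ranked pairs the ranking survives in 51; single reaction energies are shifted no more than differences in this class: 0.8 kcal/mol against 1.3 kcal/mol in the median; whether the continuum model is right in itself, these counts do not say. Carried over unchanged, this pair's difference would be off by 0.8 kcal/mol, within the 2.0 kcal/mol allowed; and the (methoxycarbonyl)methyl member keeps the lower reaction energy from the gas phase to the conductor-like model of acetonitrile.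

How often such an estimate holds was counted on some computed cases of the class; for further cases it may hold less often.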